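As drawn in `C[C@@H:8]1[O:2][CH2:1][CH2:9]1>>C[CH:8]=[O:2].[CH2:1]=[CH2:9]`, a methyl group and one hydrogen sit on C8, O2 carries no group at all, and C1 and C9 are methylene carbons with two hydrogens each. The class of this step gathers steps that start from one molecule, drawn from two public data sets and recomputed at one level, in each of which, as here, a carbon-carbon bond breaks, a carbon-oxygen bond breaks, a carbon-carbon single bond becomes a double bond and a carbon-oxygen single bond becomes a double bond. Of a structure only the changing bonds, and which of them have an atom in common, decide on membership; 9 non-hydrogen atoms is the largest member's size.

What kind of molecule is the reactant? `C[C@H:8]1[CH2:9][CH2:1][O:2]1` is an oxetane, a saturated ring of four atoms, with the methyl group on a ring carbon next to the oxygen. O2 is bonded to C8 and C1, C1 to C9, and C9 back to C8. C8 is the one stereocentre of the ring, drawn with a defined configuration.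

Which bonds break? Two ring bonds break, C8-C9 and C1-O2, and these two share no atom. At the saddle point, C8, O2, C1 and C9 form a ring of four atoms.

What is new on the product side? C8-O2 rises to a double bond, and the fragment that holds it is acetaldehyde, `C[CH:8]=[O:2]`, where C8 now bears the methyl group, a hydrogen and the carbonyl oxygen. C9-C1 rises to a double bond as well, and that fragment is ethene, `C=C`, with two methylene ends. C8 is no longer a stereocentre.

The two barriers are taken from the minimum at the reactant end of the path; one level serves throughout, B3LYP-D3(BJ)/def2-SVP, for geometries and harmonic frequencies too; free energies are for an ideal gas at 1 atm, 298.15 K; in this class one molecule passes through the saddle point. The Gibbs free energy of activation is the electronic barrier plus the changes in zero-point energy and thermal enthalpy, plus the entropy term, which is minus the temperature times the change in entropy. This step has an electronic barrier of 64.6 kcal/mol; in free energy it stands at 60.3 kcal/mol: a correction of -4.3 kcal/mol. A lone molecule gives up neither its translation nor much of its rotation on the way up, so the entropy term stays small: -0.9 kcal/mol. 90 steps of the class are counted: their median correction is -3.5 kcal/mol, and four of five run from -4.6 kcal/mol to -2.7 kcal/mol; this step's correction lies inside that range. The rule to carry over: electronic barrier less 3.5 kcal/mol gives the barrier in free energy, within 1.1 kcal/mol for at least four in five counted steps. What the median correction gives here, 61.1 kcal/mol, misses the computed 60.3 kcal/mol by 0.8 kcal/mol: inside the margin.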